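Groups on the reacting atoms come first: partner A is `FC(F)[c:6]1nc[cH:3][n:8][n:2]1`, which bears N2, C3, C6 and N8, and partner B is `[CH:1]#[C:9]c1ccc(OC)cc1`, which bears C1 and C9. In partner A, C6 carries the difluoromethyl group and sits between N2 and the other ring nitrogen, while C3 carries only a hydrogen and sits between N8 and an unlabelled ring carbon. In partner B, C9 carries the methoxy-substituted phenyl ring, and C1 is the alkyne end with its hydrogen.

The whole step as drawn: `FC(F)[c:6]1nc[cH:3][n:8][n:2]1.COc1ccc([C:9]#[CH:1])cc1>>COc1ccc(-[c:9]2[c:6](C(F)F)nc[cH:3][cH:1]2)cc1.[N:8]#[N:2]`. Two bonds form, C6-C9 and C3-C1. Two break, C6-N2 and N8-C3. N2 and N8 stay bonded and leave as dinitrogen, and a new six-membered ring with one nitrogen remains. The step drawn here, read from left to right, is a Diels-Alder reaction of a triazine or pyridazine with an alkyne in which dinitrogen leaves in the same kinetic step. From the saddle point the path followed at this level leads down to the aromatic ring and dinitrogen and passes the bicyclic adduct's geometry without stopping at a minimum.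

Open questions for later me: do C6-C9 and C3-C1 grow at the same pace, given that the two alkyne ends and the two ring carbons carry different groups? How far have the ring bonds gone at the saddle point? Which partner gives electrons, and what does the bending cost?

Geometry of the saddle point: the optimised structure has lengths of 2.56 Å for C6-C9 and 1.94 Å for C3-C1 and 1.37 Å for C6-N2 and 1.39 Å for N8-C3 at the transition state. Bond orders are Wiberg bond orders in the IAO basis and charges are IAO charges, at B3LYP-D3(BJ)/def2-SVP. Now the forming pair: C3-C1 has covered 33% of the way to its product bond order at the transition state, and C6-C9 has covered 14% of the way to its product bond order. Along the path C3-C1 changes before C6-C9. For the breaking pair, along the path N8-C3 and C6-N2 change together. Over all four bonds, the four forming and breaking bonds have made 19% of their change in bond order on average at the transition state, and this is an early transition state. The path runs in two stages through a single transition state, with no minimum between them.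

Which partner gives electrons on the way up? Partner B has given up 0.13 e of charge at the transition state. On the orbital side, the gap from the HOMO of partner A to the LUMO of partner B at B3LYP-D3(BJ)/def2-SVP, 6.3 eV, is larger than the gap from the HOMO of partner B to the LUMO of partner A at B3LYP-D3(BJ)/def2-SVP, 3.3 eV.

Now the energies. What follows is free energy (low modes after Grimme, 1 M) at ωB97M-V/def2-TZVP on geometries from B3LYP-D3(BJ)/def2-SVP in the gas phase, with each barrier counted from the separated molecules, wherever nothing else is named. How high is the climb? The calculation gives a 37.0 kcal/mol barrier in free energy (low modes after Grimme, 1 M) above the separated molecules at ωB97M-V/def2-TZVP//B3LYP-D3(BJ)/def2-SVP in the gas phase.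

What does it cost to bend each partner into shape? The electronic distortion energy of partner B at B3LYP-D3(BJ)/def2-SVP in the gas phase, 11.9 kcal/mol, is smaller than that of partner A, 22.7 kcal/mol. Splitting the electronic barrier, the 22.7 kcal/mol of electronic energy to distort partner A, the 11.9 kcal/mol of electronic energy to distort partner B and the electronic interaction energy of -17.9 kcal/mol between them add up to the barrier of 16.7 kcal/mol in electronic energy above the separated molecules at B3LYP-D3(BJ)/def2-SVP in the gas phase.

Where does the step end? It closes with a -95.6 kcal/mol reaction energy in free energy (low modes after Grimme, 1 M) between the separate, relaxed molecules of the two sides at ωB97M-V/def2-TZVP//B3LYP-D3(BJ)/def2-SVP in the gas phase.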